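What happens when an alpha-oxoketene meets an alkyne that carries a trifluoromethyl group, and how do the new bonds come about?

Let us take it slowly and begin at the reactant end of the path, with the molecules as they are drawn: `C[C:10](=[O:1])[CH:4]=[C:8]=[O:6].FC(F)(F)[C:7]#[CH:2]>>C[c:10]1[o:1][cH:2][c:7](C(F)(F)F)[c:8](=[O:6])[cH:4]1`.

Read the left-hand molecule along its chain. A methyl group stands on C10, and C10 carries a double bond to O1. C10 is also joined to C4, which bears one hydrogen. C4 is double-bonded to C8, and C8 is double-bonded to O6, so C8 has two double bonds. The right-hand molecule is short: C7 carries the trifluoromethyl group and a triple bond to C2, and C2 bears the hydrogen.

The step drawn here, read from left to right, is a [4+2] cycloaddition of an alpha-oxoketene with an alkyne to a 4H-pyran-4-one.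

The product holds a six-membered ring. Going round it from the oxygen, the atoms are O1, C2, C7, C8, C4 and C10. The trifluoromethyl group stays on C7, the methyl group stays on C10, and O6 stays on C8. Two bonds form as drawn, O1-C2 and C8-C7. Every other bond of the ring links atoms that are already joined in the reactants. So O1 must become bonded to C2, and C8 must become bonded to C7.

Two conventions come in here. Energies are given in electronic energy at B3LYP-D3(BJ)/def2-SVP in the gas phase, unless something else is named, and a barrier is counted from the complex of the two partners. Likewise, bond orders are Wiberg bond orders in the IAO basis.

Keep your eye on the pairs O1 and C2, and C8 and C7. 2% into the stretch of the path in which the bonds change, the electronic energy at B3LYP-D3(BJ)/def2-SVP in the gas phase stands at 14.0 kcal/mol above the complex of the two partners; O1-C2 is 2.32 Å long (bond order 0.07), C8-C7 is 2.61 Å long (0.05).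

Where on this stretch does the transition state lie? The transition state lies at 35% of the stretch of the path in which the bonds change.

And how high does that saddle point stand? The calculation gives a barrier of 20.3 kcal/mol in electronic energy above the complex of the two partners at B3LYP-D3(BJ)/def2-SVP in the gas phase. Next to it comes a barrier of 26.1 kcal/mol in electronic energy above the complex of the two partners at ωB97M-V/def2-TZVP//B3LYP-D3(BJ)/def2-SVP in the gas phase.

How far have the bond changes come at the saddle point? Judged by how far the bond changes have come at the transition state, 23% on average (under 40% early, over 60% late), the transition state is early; the per cent of the stretch says where it lies on the way, which is another measure.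

Which of the two new bonds, C8-C7 or O1-C2, has come further there? At the transition state, C8-C7 and O1-C2 are about equally far along.

And along the path, do C8-C7 and O1-C2 change together or one after the other? Along the path C8-C7 and O1-C2 change together. Along the path the bonds change in one stage.

At what point of the stretch does each new bond reach half of its change? O1-C2 reaches half of its change at 55% of the stretch of the path in which the bonds change, and C8-C7 reaches half of its change at 55% of that stretch.

Now look again at O1-C2 and C8-C7. 98% into the stretch of the path in which the bonds change, the electronic energy at B3LYP-D3(BJ)/def2-SVP in the gas phase stands at 38.1 kcal/mol below the complex of the two partners; O1-C2 is 1.41 Å long (bond order 1.05), C8-C7 is 1.56 Å long (0.96).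

At 98% of that stretch the path is not yet at its end: the energy there lies 24.0 kcal/mol above the minimum at the product end of the path. The step has a -62.1 kcal/mol reaction energy in electronic energy between the minima at the two ends of the path at B3LYP-D3(BJ)/def2-SVP in the gas phase.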